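The forecaster could see the structures, the bonds that change, the level and the medium. It could see no number of the calculation. I start from the same place and keep to what is drawn.

Here is the step as drawn: `O=[S@@:4]1[CH2:7][C:5](c2ccoc2)=[CH:6][CH2:3][O:9]1>>O=[S:4]=[O:9].c1cc([C:5](=[CH2:7])[CH:6]=[CH2:3])co1`.

The step drawn here, read from left to right, is a retro-hetero-Diels-Alder loss of sulfur dioxide from a sultine to a diene.

I walk round the ring. It holds six atoms: S4, C7, C5, C6, C3 and O9. C7 is a methylene between S4 and C5. C3 is a methylene between C6 and O9. C5 carries the furyl group. C6 carries one hydrogen. S4 also bears its second oxygen, the one outside the ring.

Now the bookkeeping. C7-S4 breaks. C3-O9 breaks. C7-C5 rises to a double bond. C6-C3 rises to a double bond. C5-C6 drops to a single bond. O9-S4 rises to a double bond. Two fragments leave the ring. Sulfur dioxide, `O=S=O`, is one. The diene `[CH2:3]=[CH:6][C:5](=[CH2:7])c1ccoc1` is the other, and the furyl group stays on C5.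

What would somebody expect from this alone? The forecaster judged the carbon-sulfur bond to be long and weak. It reasoned that sulfur would leave easily once it became sulfur dioxide. That should make C7-S4 the bond that is cleaved more at the transition state. C3-O9 should stretch less. Those were its two guessed lengths.

Then the position of the saddle point. The forecaster assumed that losing sulfur dioxide would be uphill in electronic energy. A climbing step of that kind should have a late transition state.

Then the height. The forecaster argued that the furyl group would stabilise the growing conjugated system. That group should lower the barrier somewhat. It reasoned that a sultine of this kind would lose sulfur dioxide on mild heating. From that it guessed a barrier.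

I have the expectations. I go to the calculation, one item at a time.

I start with the carbon-sulfur bond. The optimised reactant has C7-S4 at 1.90 Å at the reactant end of the path. The saddle point has C7-S4 at 2.25 Å at the transition state. The forecast of 2.50 Å for C7-S4 is 0.25 Å longer than the calculated value.

Next, the carbon-oxygen bond. The reactant has C3-O9 at 1.45 Å at the reactant end of the path. The saddle point has C3-O9 at 1.99 Å at the transition state. The forecast of 2.00 Å for C3-O9 is 0.01 Å longer than the calculated value and counts as a hit.

Lengths alone leave me short of a measure of progress, so I need one. Here, by bond order is meant the Wiberg bond order in the IAO basis, by charge the IAO charge, at B3LYP-D3(BJ)/def2-SVP.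

I look at the two breaking bonds. The saddle point carries a C7-S4 bond order of 0.44 at the transition state and a C3-O9 bond order of 0.38. I move on to the bonds of the ring that change their order. The same structure has a C7-C5 bond order of 1.33, a C6-C3 bond order of 1.44 and an O9-S4 bond order of 1.11. The remaining one is a C5-C6 bond order of 1.37.

Charges next, each atom beside its own reactant value. O9 goes from -0.56 e on O9 at the reactant end of the path to -0.68 e on O9 at the transition state. C3 goes from -0.07 e on C3 at the reactant end of the path to -0.13 e on C3 at the transition state. Sulfur has 1.24 e on S4 at the reactant end of the path, then 1.26 e on S4 at the transition state.

Now I ask how far each breaking bond has come. C7-S4 has made 48% of its change in bond order. C3-O9 has made 59% of its change in bond order. The forecast that C7-S4 would be cleaved more than C3-O9 does not hold. On average the two breaking bonds stand at 53% of their change in bond order. On the position of the transition state, the blind forecast that the transition state would be late does not hold: the saddle point is central.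

I also want the shape of the whole path. Along the path the bonds change in one stage.

Energies remain. I fix the convention once: the level is ωB97M-V/def2-TZVP//B3LYP-D3(BJ)/def2-SVP in the gas phase and the energies are given in electronic energy, unless something else is named; a barrier is counted from the minimum at the reactant end of the path. This step's numbers are for its exo transition state, which lies above the endo one.

I take the two ends of the path. For this step the calculation gives a reaction energy of 3.4 kcal/mol in electronic energy between the minima at the two ends of the path at ωB97M-V/def2-TZVP//B3LYP-D3(BJ)/def2-SVP in the gas phase.

One question is left: how high is the saddle point? I land on a 22.6 kcal/mol barrier in electronic energy above the minimum at the reactant end of the path at ωB97M-V/def2-TZVP//B3LYP-D3(BJ)/def2-SVP in the gas phase. The blind forecast of 22.0 kcal/mol for the barrier in electronic energy above the minimum at the reactant end of the path at ωB97M-V/def2-TZVP//B3LYP-D3(BJ)/def2-SVP in the gas phase lies 0.6 kcal/mol under the calculated value and counts as a hit.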